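What does this step do to its atoms: `C[S@@+:5]([CH2:3][CH:8]=[CH2:1])[CH-:4][N+:7](=O)[O-]>>C[S:5][C@H:4]([CH2:1][CH:8]=[CH2:3])[N+:7](=O)[O-]`?

The bond to make is C1-C4, and the bond to break is C3-S5. As drawn, from left to right, this step is a [2,3]-sigmatropic rearrangement of an allylic sulfonium or ammonium ylide. On the left stands a sulfonium ylide. S5 carries the positive charge and three carbon groups: a methyl group, the allyl chain through C3, and C4. C4 carries the negative charge, one hydrogen and the nitro group, attached through N7. In the allyl chain, C3 is a methylene joined to C8, and C8 is double-bonded to the methylene end C1. On the right stands a sulfide bearing a nitro group. S5 has no formal charge and two carbon partners, the methyl group and C4. C1-C8 drops to a single bond, and C8-C3 rises to a double bond. C3 is now the terminal methylene of an allyl chain on C4. The drawing gives S5 a defined configuration on the left and C4 one on the right.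

A reaction energy is the difference between the reactant and the product, each at its lowest located minimum; the energies are electronic, in the gas phase; the geometries come from B3LYP-D3(BJ)/def2-SVP and stay the same at both levels. This step's reaction energy is -43.0 kcal/mol at B3LYP-D3(BJ)/def2-SVP and -36.3 kcal/mol at B3LYP-D3(BJ)/def2-TZVP: a shift of +6.7 kcal/mol. Within the class, over 43 counted steps, the same change of level shifts the reaction energy by +5.6 kcal/mol in the median, by +1.6 kcal/mol to +6.2 kcal/mol in eight of ten; among those counted, this step lies over that span. For a further step of this class, add 5.6 kcal/mol to its reaction energy at B3LYP-D3(BJ)/def2-SVP to estimate the one at B3LYP-D3(BJ)/def2-TZVP; the margin is 4.0 kcal/mol (how far the span above reaches from its median); it is the shift's spread that the margin measures: how near either level comes to the true value is another matter. On this step: -43.0 kcal/mol plus 5.6 kcal/mol gives -37.4 kcal/mol, against -36.3 kcal/mol at B3LYP-D3(BJ)/def2-TZVP; the difference, 1.1 kcal/mol, is inside the margin; a step beyond the span's end nearer the median can still lie inside the margin, which is the span's longer side.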